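A forecaster working blind could see the structures of this step, the bonds that change, the level and the medium, and it could see none of the numbers of the calculation. What no drawing could settle was how high the barrier would stand, how long the forming bonds would be at the saddle point, and how far along the path that saddle point would lie.

The step as drawn is `C[C:4](C)=[N+:7]=[N-:8].CC(C)[C:5]#[C:3]C>>CC(C)[C:5]1=[C:3](C)[N:8]=[N:7][C:4]1(C)C`. As drawn, from left to right, this step is a 1,3-dipolar cycloaddition of a diazo compound to an alkyne. Partner A is `C[C:4](C)=[N+:7]=[N-:8]`, which bears C4, N7 and N8, and partner B is `C[C:3]#[C:5]C(C)C`, which bears C3 and C5. In partner A, C4 carries two methyl groups and is joined to N7, which bears the formal positive charge, while the terminal N8 bears the formal negative charge. In partner B, the triple bond C5-C3 links a carbon with an isopropyl group to a carbon with a methyl group. Two bonds form, C4-C5 and N8-C3, and they close a five-membered ring of C4, N7, N8, C3 and C5. In the drawn product, N7 and N8 are joined by a double bond, C5 and C3 are joined by a double bond, C4-N7 has dropped from a double to a single bond, and C4 is a ring carbon with two methyl groups.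

The forecaster reasoned that C4 would be the electron-rich end of the dipole. It thought that the two methyl groups would raise its donor character further. The forecaster judged that an alkyne with only alkyl groups would be a weak acceptor. It reasoned that this mismatch would push the barrier up. It expected the loss of translational and rotational freedom in a bimolecular step to add a further penalty to the free energy. The forecaster inferred its barrier from these two costs.

The forecaster expected the leading interaction to run from C4 to the alkyne carbon C5. C4-C5 should therefore be the shorter forming bond at the transition state. The forecaster thought that N8-C3 would be the longer one, because the terminal nitrogen should be the less nucleophilic end and should engage only as the ring closed. The forecaster pictured both forming bonds as still extended. It concluded that the transition state would be central.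

Along the reaction coordinate, the path runs in one stage. Which frontier pair lies closest? The gap from the HOMO of partner B to the LUMO of partner A at B3LYP-D3(BJ)/def2-SVP, 5.7 eV, is smaller than the gap from the HOMO of partner A to the LUMO of partner B at B3LYP-D3(BJ)/def2-SVP, 6.6 eV. For the energies, unless something else is named, barriers are counted from the separated molecules and given in free energy (low modes after Grimme, 1 M), in the gas phase, at ωB97M-V/def2-TZVP//B3LYP-D3(BJ)/def2-SVP. Split by partner, the 16.0 kcal/mol of electronic energy to distort partner A, the 11.7 kcal/mol of electronic energy to distort partner B and the electronic interaction energy of -15.0 kcal/mol between them add up to the barrier of 12.7 kcal/mol in electronic energy above the separated molecules at B3LYP-D3(BJ)/def2-SVP in the gas phase. The step carries a 28.3 kcal/mol barrier above the separated molecules, in free energy (low modes after Grimme, 1 M) at ωB97M-V/def2-TZVP//B3LYP-D3(BJ)/def2-SVP in the gas phase. The blind forecast of 27.0 kcal/mol for the barrier in free energy (low modes after Grimme, 1 M) above the separated molecules at ωB97M-V/def2-TZVP//B3LYP-D3(BJ)/def2-SVP in the gas phase lies 1.3 kcal/mol under the calculated value and counts as a hit. Beyond the saddle point, the path ends with a reaction energy that comes to -41.2 kcal/mol between the separate, relaxed molecules of the two sides, in free energy (low modes after Grimme, 1 M) at ωB97M-V/def2-TZVP//B3LYP-D3(BJ)/def2-SVP in the gas phase.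

The geometry comes next. The optimised structure has a C4-C5 distance of 2.30 Å at the transition state. The forecast of 2.25 Å for C4-C5 is 0.05 Å shorter than the calculated value and counts as a hit. For the second new bond, the same structure has an N8-C3 distance of 2.31 Å. The forecast of 2.50 Å for N8-C3 is 0.19 Å longer than the calculated value. The ring of the product has a C4-C5 distance of 1.51 Å at the product end of the path and an N8-C3 distance of 1.44 Å.

For the bonding itself, the bond orders are of Wiberg's kind, in the IAO basis and the charges are IAO charges, at B3LYP-D3(BJ)/def2-SVP. In the saddle-point structure, the bond order of C4-C5 at the transition state, 0.27, and that of N8-C3, 0.24, are about the same. The same structure carries a bond order of 1.29 for C4-N7 at the transition state, a bond order of 2.51 for C5-C3 and a bond order of 2.26 for N7-N8. Between the two fragments, partner A has given up 0.09 e of charge at the transition state, and partner B has taken up 0.09 e of charge at the transition state. Measured along the path, C4-C5 has made 27% of its change in bond order at the transition state, and N8-C3 has made 22% of its change in bond order. On average the two forming bonds stand at 25% of their change in bond order. The blind forecast that the transition state would be central does not hold: the transition state is early.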